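`Br[C:5](=[CH2:9])[CH:6]=[O:2].C1C[CH:3]=[CH:7]O1`

Look for C9-C7 and O2-C3, the two bonds that have to be made, in the reaction as drawn: `Br[C:5](=[CH2:9])[CH:6]=[O:2].C1C[CH:3]=[CH:7]O1>>Br[C:5]1=[CH:6][O:2][C@@H:3]2CCO[C@@H:7]2[CH2:9]1`. As drawn, from left to right, this step is a hetero-Diels-Alder reaction of a heterodiene with an alkene.

And what has to be broken? No bond is lost outright; four bonds change their order instead.

What is the left-hand molecule? It is a three-carbon aldehyde, and its heterodiene is the chain O2, C6, C5, C9. O2 is the aldehyde oxygen, double-bonded to C6, which bears one hydrogen and is joined to C5. C5 bears the bromine and is double-bonded to C9, a methylene end.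

What about its partner? It is a five-membered ring with one oxygen, a cyclic enol ether. Its double bond joins C3 and C7, and each of these carbons bears one hydrogen. C7 is bonded to the ring oxygen, and C3 is bonded to a ring methylene carbon.

Which end meets which? C9, the methylene end, bonds to C7, the carbon on the ring oxygen, and O2 bonds to C3. C6-O2 drops to a single bond, C9-C5 drops to a single bond, C7-C3 drops to a single bond, and C5-C6 rises to a double bond. At the saddle point the reacting atoms form a ring of six atoms, and the transition state is endo.

The product has a new six-membered ring of C5, C6, O2, C3, C7 and C9, fused to the original five-membered ring at C3 and C7. The bromine remains on C5, now double-bonded to C6; C3 now bears O2, C7 now bears C9, and each of the two is drawn as a stereocentre.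

Counted from the separated molecules: electronic energies, gas phase, geometries from B3LYP-D3(BJ)/def2-SVP throughout. The barrier of this step: 24.5 kcal/mol at M06-2X/def2-TZVP; 24.9 kcal/mol at ωB97M-V/def2-TZVP; the move, +0.4 kcal/mol. The 153 steps of its class computed alike show +0.4 kcal/mol in the median for that change, eight of ten between 0.0 kcal/mol and +0.8 kcal/mol: this step lies inside that span. Between M06-2X/def2-TZVP and ωB97M-V/def2-TZVP the class's median move is small, +0.4 kcal/mol: on a next step of this class computed alike it is the allowance that counts: 0.4 kcal/mol around the barrier at M06-2X/def2-TZVP with the median added, as in eight of ten or more of these steps. Held against this step: the sum, 24.9 kcal/mol, lies 0.0 kcal/mol from the barrier at ωB97M-V/def2-TZVP, 24.9 kcal/mol: inside the allowance.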